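Start with the drawing of the first member, `CC/[N:9]=[C:6](\C)[O:7][C:4](=O)c1ccccc1Cl`: an ethyl group sits on N9, a methyl group sits on C6, and O7 links C6 to the carbonyl carbon C4, which carries a 2-chlorophenyl group. The second member, `CC/[N:9]=[C:6](\C)[O:7][C:4](=O)C#N`, has a cyano group on C4, and nothing else differs. With the first member as the example, the C4 carbonyl unit moves from O7 to N9: `CC/[N:9]=[C:6](\C)[O:7][C:4](=O)c1ccccc1Cl>>CC[N:9]([C:6](C)=[O:7])[C:4](=O)c1ccccc1Cl`. N9-C4 forms and O7-C4 breaks, while C6-O7 rises to a double bond and C6-N9 drops to a single bond. The varied group therefore stands directly on C4, the atom that gains a bond to N9 and loses its bond to O7.

The forecaster reasoned that the cyano group would pull electron density from C4 and would leave the carbonyl readier for attack by N9. It reasoned that the same group would steady the charge building on the carbonyl oxygen. The forecaster thought the slim linear cyano group would not need to turn out of any plane as C4 went tetrahedral. The 2-chlorophenyl group was expected to withdraw only mildly, and the forecaster thought that its ring would lose part of its conjugation with the carbonyl on the way to a tetrahedral C4. The forecaster concluded that the cyano member would have the lower barrier, and it guessed a definite size for the gap.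

The energies need a footing: the level is ωB97M-V/def2-TZVP//B3LYP-D3(BJ)/def2-SVP in the gas phase, the energies are given in electronic energy and a barrier is counted from the reactant at its lowest located minimum, unless something else is named. The blind forecast that the cyano member would have the lower barrier holds: the barrier in electronic energy above the reactant at its lowest located minimum at ωB97M-V/def2-TZVP//B3LYP-D3(BJ)/def2-SVP in the gas phase for the cyano member, 15.9 kcal/mol, is lower than that for the 2-chlorophenyl member, 17.9 kcal/mol. On the size of the gap, the blind forecast of 5.0 kcal/mol for the gap by which the cyano member would lie below the other, both barriers taken in electronic energy above the reactant at its lowest located minimum at ωB97M-V/def2-TZVP//B3LYP-D3(BJ)/def2-SVP in the gas phase, came out 3.0 kcal/mol too large. Swapping the 2-chlorophenyl group for the cyano group on C4 is the one change, and in the calculation the barrier in electronic energy above the reactant at its lowest located minimum at ωB97M-V/def2-TZVP//B3LYP-D3(BJ)/def2-SVP in the gas phase of the cyano member lies 2.0 kcal/mol below that of the 2-chlorophenyl member.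

What do the two transition states look like around C4? A chemist who has changed the group on that carbon looks at the arriving nitrogen. For the forming bond, N9-C4 at the transition state of the 2-chlorophenyl member, 1.86 Å, is longer than that bond at the transition state of the cyano member, 1.81 Å. For the breaking bond, O7-C4 at the transition state of the 2-chlorophenyl member, 1.72 Å, is longer than that bond at the transition state of the cyano member, 1.62 Å. Along the path, the transition state is central in both members.

The step ends at the product, and here the reaction energy in electronic energy between the reactant and the product, each at its lowest located minimum at ωB97M-V/def2-TZVP//B3LYP-D3(BJ)/def2-SVP in the gas phase for the 2-chlorophenyl member, -17.8 kcal/mol, is higher than that for the cyano member, -20.9 kcal/mol. Taken at the level of the geometries, the barrier in electronic energy above the reactant at its lowest located minimum at B3LYP-D3(BJ)/def2-SVP in the gas phase for the 2-chlorophenyl member, 16.4 kcal/mol, and that for the cyano member, 16.0 kcal/mol, are about the same.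

Now the reacting atoms themselves, where charges are IAO charges and bond orders are Wiberg bond orders in the IAO basis, at B3LYP-D3(BJ)/def2-SVP. At the carbon that bears the change, the charge on C4 at the transition state of the 2-chlorophenyl member, 0.49 e, and that at the transition state of the cyano member, 0.48 e, are about the same. At the incoming nitrogen, the charge on N9 at the transition state of the 2-chlorophenyl member, -0.26 e, is more negative than that at the transition state of the cyano member, -0.23 e. At the departing oxygen, the charge on O7 at the transition state of the 2-chlorophenyl member, -0.44 e, is more negative than that at the transition state of the cyano member, -0.39 e.

And the charge on O7 at the transition state: does it go along with the barrier in this pair?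

In this pair the lower barrier in electronic energy above the reactant at its lowest located minimum at ωB97M-V/def2-TZVP//B3LYP-D3(BJ)/def2-SVP in the gas phase goes with the less negative charge on O7 at the transition state.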